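`CC[B:5](CC)[CH2:3]/[CH:7]=[CH:9]/OC(F)(F)F>>CC[B:5](CC)[C@@H:9](OC(F)(F)F)[CH:7]=[CH2:3]`

`CC[B:5](CC)[CH2:3]/[CH:7]=[CH:9]/C(F)(F)F>>CC[B:5](CC)[C@@H:9](C(F)(F)F)[CH:7]=[CH2:3]`

As drawn, from left to right, either reaction is a 1,3-borotropic shift of an allylboron compound.

Same in both: a three-carbon chain C3, C7, C9, with boron B5 sitting on the methylene end C3. B5 also carries two ethyl groups, and those stay on boron throughout. C7 and C9 are the two alkene carbons of the reactant, each with one hydrogen. The bond changes are shared too. B5-C9 forms and B5-C3 breaks, so boron ends up at the opposite end of the chain. Inside the chain, C3-C7 rises to a double bond and C7-C9 drops to a single bond.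

Now the one thing that differs, the group on C9. The trifluoromethoxy member has a trifluoromethoxy group there, attached through its oxygen. The trifluoromethyl member has a trifluoromethyl group there, attached through its carbon. C9 is the atom that takes the new bond to B5, so the varied group stands directly on a reacting atom. Its own bonds stay as drawn in both reactions.

Products: in each one, C9 holds B5, the varied group, one hydrogen and a vinyl group made of C7 and C3. That makes C9 a stereocentre, drawn as one enantiomer in each product.

Either member's barrier starts from the reactant at its lowest located minimum; two barriers that lie 1.0 kcal/mol or less apart count as too close to call; the barriers are given at B3LYP-D3(BJ)/def2-SVP, in the gas phase, all of them; the geometries come from B3LYP-D3(BJ)/def2-SVP for both kinds of energy, the harmonic frequencies from the same level; zero-point-corrected means that the zero-point energy of the harmonic vibrations is added to the electronic energy.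

In electronic energy one finds a barrier of 14.5 kcal/mol for the trifluoromethoxy member and of 13.2 kcal/mol for the trifluoromethyl member; the trifluoromethyl member's is the lower by 1.3 kcal/mol.

The trifluoromethoxy member's barrier stands at 15.1 kcal/mol and the trifluoromethyl member's at 14.7 kcal/mol in the zero-point-corrected energy: the two lie 0.4 kcal/mol apart, too close to call.

The barriers move by +0.6 kcal/mol for the trifluoromethoxy member and by +1.5 kcal/mol for the trifluoromethyl member between electronic energy and the zero-point-corrected energy; taken as the trifluoromethyl member's barrier less the trifluoromethoxy member's, the gap is -1.3 kcal/mol in electronic energy and -0.4 kcal/mol in the zero-point-corrected energy, a move of 0.9 kcal/mol.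

With 90 pairs of 91 reactions of this class counted, the same change of the kind of energy moves a barrier by 0.7 kcal/mol in the median and a pair's gap by 0.2 kcal/mol, sizes without sign; eight of ten gaps move by 0.4 kcal/mol or less; of the 56 pairs whose gap is called in electronic energy, the order in the zero-point-corrected energy is the same in 54, the reverse in none and too close to call in 2; the count takes in this pair too.

For a further pair of this class, the gap in electronic energy stands for the gap in the zero-point-corrected energy, give or take 0.4 kcal/mol in eight cases of ten; the barriers themselves move at least twice as far: 0.7 kcal/mol in the median against 0.2 kcal/mol; the 0.4 kcal/mol comes from the spread of the gaps' moves and says nothing of the error of the harmonic treatment.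

This pair's own move of the gap, 0.9 kcal/mol, lies beyond the 0.4 kcal/mol that covers eight cases of ten; the order of the two is called in electronic energy and too close to call in the zero-point-corrected energy.

How often such an estimate holds was counted on some computed cases of the class; for further cases it may hold less often.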